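`O=C[C:8]([CH:3]=[CH2:6])=[CH2:4].C/[N:7]=[CH:5]/C1CC1`

In the diene, a formyl group sits on the inner carbon C8, which is also bonded to the methylene end C4 and to C3, and C3 carries the second methylene end C6. In the imine partner, a methyl group sits on N7 and a cyclopropyl group on C5. The step as drawn is `O=C[C:8]([CH:3]=[CH2:6])=[CH2:4].C/[N:7]=[CH:5]/C1CC1>>C[N:7]1[CH2:6][CH:3]=[C:8](C=O)[CH2:4][C@H:5]1C1CC1`. As drawn, from left to right, this step is a hetero-Diels-Alder reaction of a diene with a heterodienophile. Two bonds form, C4-C5 and C6-N7, and they close a six-membered ring. C8-C3 rises to a double bond, while C4-C8, C3-C6 and C5-N7 each drop to a single bond.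

The forecaster reasoned that the aldehyde on C8 would draw electron density out of the diene. The imine was expected to be a weaker pi donor and a poorer partner than a carbon-carbon double bond, so the pairing should not be a fast, well-matched one. Against this, the forecaster reasoned that the lone pair and the methyl group would make N7 nucleophilic toward C6. C5 should accept developing positive character. For the overall energy, the forecaster reasoned that trading two pi bonds for two single bonds would be strongly favorable. The lost conjugation of the diene should temper that gain. Imine cycloadditions were expected to be somewhat less exothermic than all-carbon ones, while conjugation of the product double bond with the aldehyde should give some back.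

The level is ωB97M-V/def2-TZVP//B3LYP-D3(BJ)/def2-SVP in the gas phase, the energies are given in electronic energy and a barrier is counted from the separated molecules, unless something else is named. At the transition state the reacting atoms form a ring of six atoms, in the exo arrangement. For this saddle point the calculation finds a 22.1 kcal/mol barrier in electronic energy above the separated molecules at ωB97M-V/def2-TZVP//B3LYP-D3(BJ)/def2-SVP in the gas phase. The blind forecast of 25.0 kcal/mol for the barrier in electronic energy above the separated molecules at ωB97M-V/def2-TZVP//B3LYP-D3(BJ)/def2-SVP in the gas phase lies 2.9 kcal/mol over the calculated value.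

The same structures can be taken through other levels. Keeping the structures of the saddle point and of the minima on both sides as B3LYP-D3(BJ)/def2-SVP gave them, the barrier in electronic energy above the separated molecules in the gas phase is 16.4 kcal/mol at B3LYP-D3(BJ)/def2-SVP, 21.0 kcal/mol at M06-2X/def2-TZVP, 19.0 kcal/mol at ωB97X-D/def2-SVP, 22.3 kcal/mol at ωB97X-D/def2-TZVP and 22.1 kcal/mol at ωB97M-V/def2-TZVP. Each shift is counted against the level that supplied the geometries. In electronic energy in the gas phase, the change from B3LYP-D3(BJ)/def2-SVP to M06-2X/def2-TZVP//B3LYP-D3(BJ)/def2-SVP raises the barrier, counted from the separated molecules, by 4.6 kcal/mol. In electronic energy in the gas phase, the change from B3LYP-D3(BJ)/def2-SVP to ωB97X-D/def2-SVP//B3LYP-D3(BJ)/def2-SVP raises the barrier, counted from the separated molecules, by 2.6 kcal/mol. In electronic energy in the gas phase, the change from B3LYP-D3(BJ)/def2-SVP to ωB97X-D/def2-TZVP//B3LYP-D3(BJ)/def2-SVP raises the barrier, counted from the separated molecules, by 5.9 kcal/mol.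

The path leads on to the six-membered ring. The step ends with a reaction energy of -33.5 kcal/mol in electronic energy between the minima at the two ends of the path at ωB97M-V/def2-TZVP//B3LYP-D3(BJ)/def2-SVP in the gas phase. Beside it stands a reaction energy of -32.0 kcal/mol in electronic energy between the minima at the two ends of the path at B3LYP-D3(BJ)/def2-SVP in the gas phase. The calculation also yields a reaction energy of -37.4 kcal/mol in electronic energy between the separate, relaxed molecules of the two sides at ωB97M-V/def2-TZVP//B3LYP-D3(BJ)/def2-SVP in the gas phase. As for the energy of the whole step, the blind forecast of -31.0 kcal/mol for the reaction energy in electronic energy between the separate, relaxed molecules of the two sides at ωB97M-V/def2-TZVP//B3LYP-D3(BJ)/def2-SVP in the gas phase lies 6.4 kcal/mol over the calculated value.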